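On seeing the two structures, the forecaster pictured a direct swap around four atoms, in which a hydrogen and a nitroso group would change partners in a single motion. Read off the drawing, partner A is `C[CH3:7]`, which bears H7 and C7, and partner B is `N[NH:9][N:8]=O`, which bears N8 and N9. C7-H7 breaks and N9-N8 breaks, while H7-N9 forms and C7-N8 forms, and the reacting atoms close a ring of four atoms at the transition state.

How high should the barrier be? The forecaster reasoned that the carbon-hydrogen bond to be given up would be strong and that the nitrogen-nitrogen bond would be weak. It reasoned that the bonds made in return should about balance those given up. The forecaster thought that a four-centre exchange would carry a penalty of its own, because the orbitals of the hydrogen and of the migrating nitrogen should overlap poorly with both new partners at once. In the forecaster's view the alkane would offer no polarisation to ease the hydrogen across.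

Where should the transition state lie? The forecaster argued that an exchange with so little energy change should have its saddle point near the middle of the path. It expected the old bond to hydrogen to be stretched and the new one to be still elongated.

Now to the computed geometry, and what holds the hydrogen. The optimised path starts from a C7-H7 distance of 1.10 Å at the reactant end of the path, and the saddle point has a C7-H7 distance of 1.46 Å at the transition state. On that length, the forecast of 1.40 Å for C7-H7 is 0.06 Å shorter than the calculated value and counts as a hit.

What of the other side of the hydrogen? There the saddle point shows an H7-N9 distance of 1.24 Å, against an H7-N9 distance of 1.02 Å at the product end of the path. The blind forecast of 1.30 Å for H7-N9 at the transition state is 0.06 Å longer than the calculated value and counts as a hit.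

The two bonds between heavy atoms come next. The structure at the top of the path has an N9-N8 distance of 1.95 Å and a C7-N8 distance of 2.27 Å. The motion over the top is marked by a single imaginary frequency of 1661i cm-1.

How far have the bonds come? A word on terms: by bond order is meant the Wiberg bond order in the IAO basis, by charge the IAO charge, at B3LYP-D3(BJ)/def2-SVP. In the calculation, C7-H7 has covered 64% of the way to its product bond order at the transition state, and H7-N9 has covered 52% of the way to its product bond order. For the heavy atoms, N9-N8 has covered 58% of the way to its product bond order, and C7-N8 has covered 35% of the way to its product bond order. Over the whole ring, the four forming and breaking bonds have made 52% of their change in bond order on average. As to the place of the saddle point, the blind forecast that the transition state would be central holds: the transition state is central.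

What remains is the height. For the energies, the level is ωB97M-V/def2-TZVP//B3LYP-D3(BJ)/def2-SVP in the gas phase and the energies are given in electronic energy, unless something else is named; a barrier is counted from the complex of the two partners. The ends of the path are separated by an 11.1 kcal/mol reaction energy in electronic energy between the minima at the two ends of the path at ωB97M-V/def2-TZVP//B3LYP-D3(BJ)/def2-SVP in the gas phase. At this level and between these minima, the exchange lies further uphill than the near balance that the forecaster expected. The climb to the four-membered ring is a barrier in electronic energy above the complex of the two partners at ωB97M-V/def2-TZVP//B3LYP-D3(BJ)/def2-SVP in the gas phase that comes to 79.2 kcal/mol. Set against this number, the blind forecast of 55.0 kcal/mol for the barrier in electronic energy above the complex of the two partners at ωB97M-V/def2-TZVP//B3LYP-D3(BJ)/def2-SVP in the gas phase lies 24.2 kcal/mol under the calculated value.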